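Student: How does this lactone come apart, and what does its barrier tell me about a further step of the same class?

Tutor: Look first at what sits on the reacting atoms in `C/C(C1CCC1)=[C:6]1/[CH2:3][C:1](=O)[O:9]1>>CC(C1CCC1)=[C:6]=[O:9].O=[C:1]=[CH2:3]`. As drawn, from left to right, this step is a [2+2] cycloreversion of a 4-alkylidene beta-lactone to two ketenes. The reactant `C/C(=[C:6]1/[CH2:3][C:1](=O)[O:9]1)C1CCC1` has a four-membered ring made of C1, C3, C6 and O9. C1 is a carbonyl carbon, with its carbonyl oxygen outside the ring. C3, between C1 and C6, is a methylene carbon with two hydrogens. C6 carries an exocyclic double bond to a carbon that bears a methyl group and a cyclobutyl group. O9 is the ring oxygen, bonded to both C1 and C6. Two bonds break, C3-C6 and C1-O9, and these lie opposite each other in the ring. C3-C1 rises to a double bond. O9-C6 rises to a double bond. One product, `CC(=[C:6]=[O:9])C1CCC1`, is the ketene built on C6 and O9, with the methyl and cyclobutyl groups on its terminal carbon. The other, `[CH2:3]=[C:1]=O`, is the ketene built on C1 and C3, with a methylene end. Every barrier here is an electronic energy at B3LYP-D3(BJ)/def2-SVP; nothing was optimised in a solvent model: the gas-phase geometries are kept, and the energy in such a model is computed on them as they are; a barrier is counted from the reactant at its lowest located minimum. This step has a barrier of 51.5 kcal/mol in the gas phase and one of 48.9 kcal/mol in a conductor-like polarizable continuum model of toluene, and the shift is -2.6 kcal/mol. With 55 steps of this class counted, this change of medium moves the barrier by -2.5 kcal/mol in the median; -3.6 kcal/mol to -1.5 kcal/mol covers eight of ten steps; this step, itself counted, lies within that span. If a further step of this class is in question, the barrier in the conductor-like model of toluene is estimated as the one in the gas phase less 2.5 kcal/mol, in most cases within 1.1 kcal/mol, the span's greatest distance from the median; the margin takes up the spread of the shift: how near a continuum model comes to a real solvent is another matter. For the step at hand, 51.5 kcal/mol less 2.5 kcal/mol gives 49.0 kcal/mol; in the conductor-like model of toluene the calculation finds 48.9 kcal/mol, so that 0.1 kcal/mol lies between the two, inside the margin; with nothing taken off the gap would be 2.6 kcal/mol.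

How often such an estimate holds was counted on some computed cases of the class; for further cases it may hold less often.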